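We begin at the reactant end of the path, with every bond still as it is drawn here: `C[SiH2:3][CH2:4]/[CH:5]=[CH:8]/c1cccc(F)c1>>C[SiH2:3][C@H:8](c1cccc(F)c1)[CH:5]=[CH2:4]`. As drawn, from left to right, this step is a 1,3-silyl shift of an allylsilane.

Let us read the left side of the board. Si3 carries a methyl group and two hydrogens, and it is bonded to C4, a methylene carbon. C4 is joined to C5, C5 is joined by a double bond to C8, and C8 carries the fluorophenyl ring, with the fluorine meta to the chain. Now the right side. Si3 is bonded to C8, which carries the ring, a hydrogen and C5, and C4 is a terminal methylene end, joined to C5 by a double bond. C8 is a stereocentre as drawn on the right. The fluorine stays on the ring and the methyl group stays on Si3.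

So we write down what has to change. Si3-C8 forms and Si3-C4 breaks. C4-C5 rises to a double bond, and C5-C8 drops to a single bond.

We need two conventions on the board at this point. Throughout, energies are given in electronic energy at B3LYP-D3(BJ)/def2-SVP in the gas phase, unless something else is named, and a barrier is counted from the minimum at the reactant end of the path. For the bonds, the bond orders are of Wiberg's kind, in the IAO basis and the charges are IAO charges.

Now we walk along the path, with our eyes on Si3 and its two bonds, Si3-C4 and Si3-C8. 26% into the stretch of the path in which the bonds change, the electronic energy at B3LYP-D3(BJ)/def2-SVP in the gas phase stands at 36.0 kcal/mol above the minimum at the reactant end of the path; Si3-C8 is 2.61 Å long (bond order 0.06), Si3-C4 is 2.08 Å long (0.60).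

Where does the transition state lie on this path? The transition state comes at 55% of the stretch of the path in which the bonds change. And where does it lie when we go by the bond orders? The two forming and breaking bonds have made 53% of their change in bond order at the transition state, on average: by that measure (under 40% early, over 60% late) it is central; where it lies on the way, in per cent of the stretch, is another measure. How high is that saddle point? The calculation gives a barrier of 46.6 kcal/mol in electronic energy above the minimum at the reactant end of the path at B3LYP-D3(BJ)/def2-SVP in the gas phase. Beside it stands a barrier of 45.9 kcal/mol in electronic energy above the minimum at the reactant end of the path at ωB97M-V/def2-TZVP//B3LYP-D3(BJ)/def2-SVP in the gas phase.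

Which of the two bonds at silicon has come further at that saddle point? At the transition state, Si3-C8 is less advanced than Si3-C4. Do the two bonds change together, or one after the other? Along the path Si3-C4 changes before Si3-C8. Where on the stretch does each of them pass the midpoint of its change? Si3-C4 reaches half of its change at 36% of the stretch of the path in which the bonds change, and Si3-C8 reaches half of its change at 68% of that stretch.

We turn once more to Si3, with Si3-C8 and Si3-C4 in view. 74% into the stretch of the path in which the bonds change, the electronic energy at B3LYP-D3(BJ)/def2-SVP in the gas phase stands at 41.3 kcal/mol above the minimum at the reactant end of the path; Si3-C8 is 2.16 Å long (bond order 0.51), Si3-C4 is 2.63 Å long (0.08).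

The point at 74% of that stretch is not the path's end: its energy stands 35.8 kcal/mol above the minimum at the product end of the path. Over the step as a whole we find a reaction energy in electronic energy between the minima at the two ends of the path at B3LYP-D3(BJ)/def2-SVP in the gas phase that comes to 5.5 kcal/mol.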